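Three bonds change as drawn in `O[C@H]1C[C@H:9]2[O:2][C@@H:6]12>>O[C@H]1C[CH2:9][O+:2]=[C-:6]1`: C6-H6 breaks, C9-H6 forms, and C9-C6 breaks. The hydrogen H6 leaves C6 and arrives on the neighbouring carbon C9, while the carbon-carbon bond of the epoxide opens.

What does that leave? In the reactant `O[C@H]1C[C@H:9]2[O:2][C@@H:6]12`, O2 bridges C9 and C6, and these two carbons also belong to the four-membered carbon ring that carries the hydroxyl group. Once C9-C6 breaks, the two small rings merge into one five-membered ring that contains O2. In the product `O[C@@H]1[C-:6]=[O+:2][CH2:9]C1`, C9 is a methylene group, C6 carries no hydrogen and a formal negative charge, and O2 is drawn with a formal positive charge and a double bond to C6.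

Which atoms take part at the saddle point? H6, C6 and C9 form a ring of three atoms there.

How high is the barrier of such a step? A number needs its convention, and here the level is B3LYP-D3(BJ)/def2-SVP in the gas phase and the energies are given in electronic energy, unless something else is named; a barrier is counted from the minimum at the reactant end of the path. The saddle point and the minima on both sides of it were optimised at that level. The calculation gives a 66.5 kcal/mol barrier in electronic energy above the minimum at the reactant end of the path at B3LYP-D3(BJ)/def2-SVP in the gas phase. For the way from one end to the other it gives a 12.7 kcal/mol reaction energy in electronic energy between the minima at the two ends of the path at B3LYP-D3(BJ)/def2-SVP in the gas phase.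

What happens to these numbers when the same structures are given to another level? Single points on them yield a 67.0 kcal/mol barrier in electronic energy above the minimum at the reactant end of the path at B3LYP/def2-SVP//B3LYP-D3(BJ)/def2-SVP in the gas phase. Set against the starting value, in electronic energy in the gas phase, the change from B3LYP-D3(BJ)/def2-SVP to B3LYP/def2-SVP//B3LYP-D3(BJ)/def2-SVP moves the barrier, counted from the minimum at the reactant end of the path, by 0.5 kcal/mol, which counts as about the same. Between the ends of the path this calculation gives a 13.0 kcal/mol reaction energy in electronic energy between the minima at the two ends of the path at B3LYP/def2-SVP//B3LYP-D3(BJ)/def2-SVP in the gas phase.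

And with the third level? Here the calculation gives a 63.9 kcal/mol barrier in electronic energy above the minimum at the reactant end of the path at ωB97M-V/def2-TZVP//B3LYP-D3(BJ)/def2-SVP in the gas phase. Beside it stands a 12.9 kcal/mol reaction energy in electronic energy between the minima at the two ends of the path at ωB97M-V/def2-TZVP//B3LYP-D3(BJ)/def2-SVP in the gas phase. How does this barrier stand against that of the geometry's own level? According to the calculation, in electronic energy in the gas phase, the change from B3LYP-D3(BJ)/def2-SVP to ωB97M-V/def2-TZVP//B3LYP-D3(BJ)/def2-SVP lowers the barrier, counted from the minimum at the reactant end of the path, by 2.7 kcal/mol.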